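What is the barrier of the step below, and which numbers can be quoted for it? In `CO[c:2]1[cH:6][cH:3][cH:4]o1` a methoxy group sits on C2, next to the ring oxygen, and C4, the other ring carbon bonded to that oxygen, carries a hydrogen. In `[O:9]=[CH:1]CC1OCCO1` the aldehyde carbon C1, doubly bonded to O9, stands next to a methylene group that leads to a five-membered ring with two oxygens. With labels on the reacting atoms, the reaction reads `CO[c:2]1o[cH:4][cH:3][cH:6]1.C1COC(C[CH:1]=[O:9])O1>>CO[C@:2]12O[C@H:4]([CH:3]=[CH:6]1)[C@H:1](CC1OCCO1)[O:9]2`. The step drawn here, read from left to right, is a hetero-Diels-Alder reaction of a diene with a heterodienophile. Two bonds form, C4-C1 and C2-O9. C1-O9 drops to a single bond, as do C4-C3 and C6-C2, and C3-C6 rises to a double bond. The transition state is endo, and its reacting atoms form a ring of six atoms.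

The forecaster reasoned that the methoxy group would push electron density through the ring onto C4. It reasoned that C4 would then be the nucleophilic end and C1 the electrophilic end. The forecaster expected this polarization to lower the barrier against an unactivated ring with a simple alkene. The forecaster judged that the lost stabilisation of the ring and the bending of the carbonyl would push the barrier back up. The forecaster reasoned that two new sigma bonds would replace the carbonyl pi bond and the pi stabilisation of the ring. The forecaster concluded that the step would release energy on balance.

Unless something else is named, an energy here is an electronic energy at ωB97M-V/def2-TZVP on geometries from B3LYP-D3(BJ)/def2-SVP in the gas phase and a barrier is counted from the separated molecules. The calculation arrives at a barrier that comes to 14.7 kcal/mol in electronic energy above the separated molecules at ωB97M-V/def2-TZVP//B3LYP-D3(BJ)/def2-SVP in the gas phase. The blind forecast of 24.0 kcal/mol for the barrier in electronic energy above the separated molecules at ωB97M-V/def2-TZVP//B3LYP-D3(BJ)/def2-SVP in the gas phase lies 9.3 kcal/mol over the calculated value.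

From where else can the count begin? The second starting point is the complex of the two partners, the minimum at the reactant end of the path. There the step shows a barrier that comes to 18.2 kcal/mol in electronic energy above the complex of the two partners at ωB97M-V/def2-TZVP//B3LYP-D3(BJ)/def2-SVP in the gas phase. Now the distance between the two zeros. Counted from the complex of the two partners the barrier in electronic energy at B3LYP-D3(BJ)/def2-SVP in the gas phase is 5.4 kcal/mol higher than counted from the separated molecules. One caution: in a basis of this size each partner borrows the other's basis functions once the two are close, which lowers the complex and the transition state by a few kcal/mol against the separated molecules (basis-set superposition).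

What do other levels give on the same structures? Level after level on the same structures (the saddle point and the minima on both sides, from B3LYP-D3(BJ)/def2-SVP), the barrier in electronic energy above the separated molecules in the gas phase reads 12.6 kcal/mol at B3LYP-D3(BJ)/def2-SVP, 17.7 kcal/mol at B3LYP/6-31G(d), 11.3 kcal/mol at B3LYP-D3(BJ)/6-31G(d), 14.5 kcal/mol at ωB97X-D/def2-SVP and 14.7 kcal/mol at ωB97M-V/def2-TZVP. Next to that series stand the shifts against the level of the geometries. With B3LYP-D3(BJ)/def2-SVP as the reference, B3LYP/6-31G(d)//B3LYP-D3(BJ)/def2-SVP gives a barrier, counted from the separated molecules, that is 5.1 kcal/mol higher, in electronic energy in the gas phase. Next, with B3LYP-D3(BJ)/def2-SVP as the reference, B3LYP-D3(BJ)/6-31G(d)//B3LYP-D3(BJ)/def2-SVP gives a barrier, counted from the separated molecules, that is 1.3 kcal/mol lower, in electronic energy in the gas phase. Last, with B3LYP-D3(BJ)/def2-SVP as the reference, ωB97X-D/def2-SVP//B3LYP-D3(BJ)/def2-SVP gives a barrier, counted from the separated molecules, that is 1.9 kcal/mol higher, in electronic energy in the gas phase.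

Where does the step lead? The step has a reaction energy that comes to -7.0 kcal/mol in electronic energy between the separate, relaxed molecules of the two sides at ωB97M-V/def2-TZVP//B3LYP-D3(BJ)/def2-SVP in the gas phase. The blind forecast of -9.0 kcal/mol for the reaction energy in electronic energy between the separate, relaxed molecules of the two sides at ωB97M-V/def2-TZVP//B3LYP-D3(BJ)/def2-SVP in the gas phase lies 2.0 kcal/mol under the calculated value and counts as a hit. The path shows a reaction energy that comes to -3.5 kcal/mol in electronic energy between the minima at the two ends of the path at ωB97M-V/def2-TZVP//B3LYP-D3(BJ)/def2-SVP in the gas phase. The same path also shows a reaction energy that comes to 2.9 kcal/mol in electronic energy between the minima at the two ends of the path at B3LYP-D3(BJ)/def2-SVP in the gas phase.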